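What could the forecaster see, and what was hidden from it? It saw the two drawn structures, the reactant `C=[C:8](C)[N:4](N)/[C:3](N)=[N:7]/C` and the product `C=[C:8](C)[N:7](C)/[C:3](N)=[N:4]/N`, the list of bonds that change, and the method to be used. It saw no number of the calculation.

What do the drawings themselves say? In the reactant C8, the inner carbon of the isopropenyl group, is bonded to N4, which also bears an amino group. In the product C8 is bonded to N7, which bears a methyl group. C8-N4 breaks and N7-C8 forms. N7-C3 drops to a single bond, and C3-N4 rises to a double bond. The reacting atoms N4, C3, N7 and C8 make a ring of four at the transition state.

How high should the barrier be? The forecaster reasoned that a four-centre shift of a carbon group is electronically disfavoured. It reasoned that the migrating atom is an alkene carbon, not a hydrogen, so that no compact orbital could span both nitrogens cheaply. The amino group on C3 was expected to soften the cost somewhat by keeping the partial bonds ionic in character. The forecaster concluded that the step would nonetheless be costly, of the kind that it associated with forbidden four-centre carbon shifts.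

Where should the transition state lie, and what should it look like? The forecaster argued that both changing bonds are carbon-nitrogen single bonds and that the product should be about as stable as the reactant. It therefore expected a central transition state. C8 was expected to bridge the two nitrogens with both partial bonds strongly stretched, and the forming one was guessed slightly shorter than the breaking one.

What has to be known first to test this? The geometry of the saddle point. The calculation gives lengths of 1.73 Å for C8-N4 and 1.70 Å for N7-C8 at the transition state. Lengths alone do not say how much bonding is there, and for that a definition is needed: the charges are IAO charges and the bond orders are of Wiberg's kind, in the IAO basis, at B3LYP-D3(BJ)/def2-SVP on the data set's geometries. With it the calculation gives a bond order of 0.61 for C8-N4 at the transition state and a bond order of 0.63 for N7-C8. The two bonds inside the amidine unit show a bond order of 1.41 for N7-C3 and a bond order of 1.24 for C3-N4. On how far each changing bond has come: C8-N4 has made 42% of its change in bond order, and N7-C8 has made 61% of its change in bond order. For the pair, the two forming and breaking bonds have made 51% of their change in bond order on average. How is the charge spread over the bridge? The calculation puts 0.20 e on C8, -0.23 e on N7 and -0.22 e on N4.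

Before any energy, what is the convention? Here barriers are counted from the reactant as the data set optimised it on its own; unless something else is named they are given in electronic energy, in the gas phase, at B3LYP-D3/TZVP. The energies are the RGD1 data set's own, at B3LYP-D3/TZVP; the set assigned the saddle point to this reaction with a trained classifier and reports no path followed from it at a DFT level; bond orders and charges are ours, at B3LYP-D3(BJ)/def2-SVP on the data set's geometries. The data set lists this step in the opposite direction: the side told here as the reactant is the one that it lists as the product, and the barrier told here is counted from the data set's own energies of the saddle point and of that side.

How do the two sides compare? The calculation gives a reaction energy of -0.9 kcal/mol in electronic energy at B3LYP-D3/TZVP in the gas phase (between the molecules of the two sides, each as the data set optimised it on its own). How high is the climb? The calculation gives a barrier in electronic energy at B3LYP-D3/TZVP in the gas phase (above the reactant as the data set optimised it on its own) that comes to 48.0 kcal/mol. And the way back? There the calculation gives a reverse barrier of 48.9 kcal/mol in electronic energy at B3LYP-D3/TZVP in the gas phase (above the product as the data set optimised it on its own).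

Now the verdicts, item by item. On the position of the saddle point: the blind forecast that the transition state would be central holds: the saddle point is central. On the breaking bond: the blind forecast of 2.05 Å for C8-N4 at the transition state was 0.32 Å too long. On the forming bond: the forecast of 2.00 Å for N7-C8 was 0.30 Å too long. On the barrier: the blind forecast of 45.0 kcal/mol for the barrier in electronic energy at B3LYP-D3/TZVP in the gas phase (above the reactant as the data set optimised it on its own) was 3.0 kcal/mol too low.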